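The trimethylsilyl member: `C[Si](C)(C)[C:6](=[O:7])[CH:4]=[C:3]=[O:10].C[CH:1]=[O:8]>>C[Si](C)(C)[C:6]1=[CH:4][C:3](=[O:10])[O:8][C@H:1](C)[O:7]1`. The 4-methoxyphenyl member: `COc1ccc([C:6](=[O:7])[CH:4]=[C:3]=[O:10])cc1.C[CH:1]=[O:8]>>COc1ccc([C:6]2=[CH:4][C:3](=[O:10])[O:8][C@H:1](C)[O:7]2)cc1`.

The two reactions shown share their class: either one, taken from left to right as drawn, is a [4+2] cycloaddition of an alpha-oxoketene with a carbonyl compound to a 1,3-dioxin-4-one.

The one change between the two structures is the group on C6: trimethylsilyl in the trimethylsilyl member, 4-methoxyphenyl in the 4-methoxyphenyl member. Left-hand side of each: the alpha-oxoketene, a chain in which O7 is double-bonded to C6, C6 is joined to C4, and C3 is double-bonded to both C4 and O10; beside it stands the aldehyde, with its carbonyl between C1 and O8 and a methyl group on C1. Right-hand side of each: one molecule, a six-membered ring of O7, C6, C4, C3, O8 and C1, with O10 as a carbonyl oxygen on C3 and C1 a stereocentre as drawn. Two bonds are new on the right: O7-C1 forms and C3-O8 forms, and these close the ring. No connection between two atoms is gone. O7-C6 drops to a single bond, C4-C3 drops to a single bond, C1-O8 drops to a single bond, and C6-C4 rises to a double bond. In the trimethylsilyl member, silicon is bonded directly to C6 on both sides. In the 4-methoxyphenyl member, a carbon of the benzene ring is bonded to C6 on both sides, and the methoxy group stands further off, on the ring position opposite that carbon. C6 is itself an atom whose bonds change, and it is bonded to O7, one end of the new O7-C1 bond.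

The reaction energies compared are electronic ones, for the gas phase; reactants and products keep the structures optimised at B3LYP-D3(BJ)/def2-SVP, at whichever level their energy is computed; a reaction energy is, for both members, the difference between the separate, relaxed molecules of the two sides, left-hand side subtracted from right-hand side; reaction energies are ranked with their signs, the more negative being the lower, and not ranked at 1.0 kcal/mol or less apart. At B3LYP/def2-SVP the reaction energy of the trimethylsilyl member is -32.5 kcal/mol and that of the 4-methoxyphenyl member -29.6 kcal/mol; the two differ by 2.9 kcal/mol, with the trimethylsilyl member the lower. At B3LYP-D3(BJ)/def2-SVP the trimethylsilyl member shows a reaction energy of -37.6 kcal/mol, the 4-methoxyphenyl member one of -34.5 kcal/mol: the trimethylsilyl member is lower in reaction energy by 3.1 kcal/mol. Subtracting the trimethylsilyl member's reaction energy from the 4-methoxyphenyl member's gives the energy of a formal exchange: the 4-methoxyphenyl member's reaction forwards, the trimethylsilyl member's backwards. The step from B3LYP/def2-SVP to B3LYP-D3(BJ)/def2-SVP changes the reaction energy of the trimethylsilyl member by -5.1 kcal/mol and that of the 4-methoxyphenyl member by -4.9 kcal/mol; with its sign, the difference is +2.9 kcal/mol before and +3.1 kcal/mol after the change, 0.2 kcal/mol apart. For 824 pairs from 468 reactions of the class, by size, reaction energies shift by 5.6 kcal/mol in the median and differences change by 0.5 kcal/mol; eight in ten differences change by no more than 1.1 kcal/mol; 568 pairs can be ranked at B3LYP/def2-SVP, and at B3LYP-D3(BJ)/def2-SVP the ranking is unchanged in 499, reversed in 1 and lost, as too close, in 68; this pair is part of that count. On a further pair from this class, take the difference at B3LYP-D3(BJ)/def2-SVP to be its value at B3LYP/def2-SVP: within 1.1 kcal/mol of that value eight times out of ten; the ranking is kept in 499 of 568 ranked pairs; single reaction energies are shifted at least twice as much, 5.6 kcal/mol against 0.5 kcal/mol in the median; what is measured is the change of level, not the error of either level. The rule, applied to this pair, misses by 0.2 kcal/mol, within the 1.1 kcal/mol allowed; and the trimethylsilyl member keeps the lower reaction energy from B3LYP/def2-SVP to B3LYP-D3(BJ)/def2-SVP.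

How often such an estimate holds was counted on some computed cases of the class; for further cases it may hold less often.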